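All right, colleagues, let us stand in front of the board. We have drawn `C=[C:1]([CH:6]=O)[C:7](=O)[CH2:8]C>>C=[C:1]([C:7](=O)[CH:6]=O)[CH2:8]C`. C1 is the inner carbon of a terminal alkene, and it carries the formyl carbon C6 and the ketone carbon C7. C7 in turn carries C8, the methylene carbon of an ethyl group. Reading across the arrow, we see C8 end up on C1 and C6 end up on C7, while C1 and C7 stay joined. So C8-C1 and C7-C6 form, C8-C7 and C1-C6 break, and the reacting atoms make a ring of four at the transition state.

The forecaster reasoned that the formyl group would be the better migrator. It argued that an acyl carbon could bridge two centres through its carbonyl pi system. It thought the ethyl group a poor migrator because a saturated carbon would offer no pi system for such a bridge. The forecaster concluded that the acyl shift would come first and that the alkyl shift would then follow, so that one saddle would divide the path into two stages. Within the ethyl shift, C8-C7 should lengthen before C8-C1 gains any real bonding character. The forecaster pictured a largely built acyl bridge beside a partly broken alkyl bond at the saddle, and it concluded that the transition state would be central. The forecaster judged that an exchange through four centres would demand a barrier above ordinary pericyclic values.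

Turning to the calculation, energies are given in electronic energy at B3LYP-D3(BJ)/def2-SVP in the gas phase, unless something else is named, and a barrier is counted from the minimum at the reactant end of the path, and the bond orders are of Wiberg's kind, in the IAO basis. Let our eyes rest on C1-C6 and C7-C6: at 2% of the stretch of the path in which the bonds change the electronic energy at B3LYP-D3(BJ)/def2-SVP in the gas phase is 26.3 kcal/mol above the minimum at the reactant end of the path, with C8-C1 at 2.47 Å (bond order 0.01), C7-C6 at 2.19 Å (0.06), C8-C7 at 1.52 Å (0.97), C1-C6 at 1.57 Å (0.91).

Do the four bonds change together or one after the other? Along the path C8-C7 lags behind C1-C6, and along the path C7-C6 changes before C8-C1. For the two bonds at C8: the blind forecast that C8-C7 would change before C8-C1 along the path has the numbers leaning its way: they put C8-C7 ahead, though not by enough on every measure for a firm call. How many stages does the path run through? The forecast that the path would run in two stages does not hold: the path has a single stage.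

Where along the stretch does the saddle stand? The transition state lies at 57% of the stretch of the path in which the bonds change. The blind forecast that the transition state would be central holds: the four forming and breaking bonds have made 56% of their change in bond order at the transition state, on average: by that measure (under 40% early, over 60% late) it is central; where it lies on the way, in per cent of the stretch, is another measure.

How high is that saddle? The calculation gives a barrier of 97.5 kcal/mol in electronic energy above the minimum at the reactant end of the path at ωB97M-V/def2-TZVP//B3LYP-D3(BJ)/def2-SVP in the gas phase. Beside it stands a barrier of 97.9 kcal/mol in electronic energy above the minimum at the reactant end of the path at B3LYP-D3(BJ)/def2-SVP in the gas phase. The blind forecast of 62.0 kcal/mol for the barrier in electronic energy above the minimum at the reactant end of the path at B3LYP-D3(BJ)/def2-SVP in the gas phase lies 35.9 kcal/mol under the calculated value.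

Now C8-C1 and C8-C7 deserve our attention: at 74% of the stretch of the path in which the bonds change the electronic energy at B3LYP-D3(BJ)/def2-SVP in the gas phase is 84.8 kcal/mol above the minimum at the reactant end of the path, with C8-C1 at 2.15 Å (bond order 0.53), C7-C6 at 1.56 Å (0.87), C8-C7 at 2.05 Å (0.26), C1-C6 at 2.46 Å (0.02). At 74% of that stretch the path is not yet at its end: the energy there lies 77.2 kcal/mol above the minimum at the product end of the path. The step has a 7.6 kcal/mol reaction energy in electronic energy between the minima at the two ends of the path at B3LYP-D3(BJ)/def2-SVP in the gas phase.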